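In the four-membered ring of `CC(C)[C@@H:2]1[C:7](C)=[CH:6][S:4]1`, an isopropyl group and a hydrogen sit on C2, a methyl group sits on C7, and C6 bears a hydrogen. S4 carries no substituent and is bonded in the ring to C2 and C6, while C6-C7 is the double bond of the ring. The change as drawn is `CC(C)[C@@H:2]1[C:7](C)=[CH:6][S:4]1>>CC(C)/[CH:2]=[C:7](\C)[CH:6]=[S:4]`. The step drawn here, read from left to right, is a four-electron ring opening of a 2H-thiete. Across the arrow, S4-C2 breaks. C7-C2 rises to a double bond, S4-C6 rises to a double bond, and C6-C7 drops to a single bond. The product is therefore an open chain with the sulfur atom at its end, and the isopropyl and methyl groups stay on the carbon atoms that carried them in the ring.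

The drawings leave several matters open, and the saddle point between the two structures addresses them. In what follows, by bond order is meant the Wiberg bond order in the IAO basis, by charge the IAO charge, at B3LYP-D3(BJ)/def2-SVP. How long is S4-C2 at that point, and how much of its bond order remains? The ring starts with S4-C2 measuring 1.89 Å at the reactant end of the path, and the saddle point, the structure of the opened bond, has S4-C2 measuring 2.51 Å at the transition state. This structure carries a single imaginary frequency of 413i cm-1. The breaking bond has a bond order of 0.55 for S4-C2 at the transition state, and S4-C2 has covered 50% of the way to its product bond order. What has happened meanwhile to the bonds around the opening ring? The same structure has a bond order of 1.38 for S4-C6, a bond order of 1.28 for C7-C2 and a bond order of 1.54 for C6-C7. Where on the path does this point lie, and does anything interrupt the path? This is a central transition state, and the path has a single stage.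

Which end of the opening bond takes up electrons? The sulfur atom has 0.06 e on S4 at the reactant end of the path, then -0.11 e on S4 at the transition state. The carbon atom at the other end has -0.14 e on C2 at the reactant end of the path, then -0.01 e on C2 at the transition state.

How high is the climb to this saddle point? Energies are given in free energy (low modes after Grimme, 1 M) at ωB97M-V/def2-TZVP//B3LYP-D3(BJ)/def2-SVP in the gas phase and a barrier is counted from the minimum at the reactant end of the path, unless something else is named. One set of structures, the saddle point and the minima on both sides as optimised at B3LYP-D3(BJ)/def2-SVP, gives a barrier in free energy (low modes after Grimme, 1 M) above the minimum at the reactant end of the path in the gas phase of 21.9 kcal/mol at B3LYP-D3(BJ)/def2-SVP, 21.2 kcal/mol at B3LYP-D3(BJ)/6-31G(d), 26.7 kcal/mol at M06-2X/6-311+G(d,p), 26.1 kcal/mol at PBE0-D3(BJ)/def2-SVP and 27.5 kcal/mol at ωB97M-V/def2-TZVP. Does the surrounding medium shift this barrier? At B3LYP-D3(BJ)/def2-SVP, in electronic energy, the SMD (solvation model based on density) continuum model of acetonitrile in place of the gas phase lowers the barrier, counted from the reactant at its lowest located minimum, by 1.9 kcal/mol. For the second medium, at B3LYP-D3(BJ)/def2-SVP, in electronic energy, the SMD (solvation model based on density) continuum model of toluene in place of the gas phase lowers the barrier, counted from the reactant at its lowest located minimum, by 1.1 kcal/mol. Where, finally, does the step end? The open chain and the ring are separated by a 0.1 kcal/mol reaction energy in free energy (low modes after Grimme, 1 M) between the minima at the two ends of the path at ωB97M-V/def2-TZVP//B3LYP-D3(BJ)/def2-SVP in the gas phase.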